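In the diazo compound `COC(=O)[C:2](C#N)=[N+:5]=[N-:3]`, carbon C2 carries a methyl ester group and a cyano group and is doubly bonded to N5, which bears a formal positive charge. The terminal nitrogen N3 bears the formal negative charge. In the alkene `N#C[CH:8]=[CH2:4]`, C8 carries a cyano group and one hydrogen, while C4 is an unsubstituted methylene end.

The product `COC(=O)[C@:2]1(C#N)[N:5]=[N:3][CH2:4][C@H:8]1C#N` is a ring of five atoms, in which C2, N5, N3, C4 and C8 are joined in this sequence. Reading the two sides against each other, C2-C8 forms and N3-C4 forms. C2-N5 drops to a single bond, and C8-C4 drops to a single bond as well. The two carbons that each hold a cyano group end up as neighbours in the ring, and the methylene end is attached to nitrogen. At the saddle point the reacting atoms form a ring of five atoms, and the ester carbonyl group is s-cis to the reacting C2-N5 double bond.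

Several things are open. Does the ring close in a single passage, or is there a stop on the way? Where on the path does the top of the energy profile lie? How long are the two new bonds there, and how high is the barrier?

The shape of the path comes before anything else, and in the calculation the path runs in one stage.

To speak of how far a bond has come, a measure is needed: the bond orders are of Wiberg's kind, in the IAO basis. Each new bond can then be given the place where it passes its midpoint. For the carbon-carbon contact, C2-C8 is half changed at 61% of the stretch of the path in which the bonds change. For the nitrogen-carbon contact, N3-C4 is half changed at 48% of that stretch.

Where does the saddle point stand on this same scale? The computed path says that the transition state comes at 47% of that stretch, and judged by how far the bond changes have come, the transition state is central.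

Energies now enter, and their convention has to be fixed once: what follows is electronic energy at B3LYP-D3(BJ)/def2-SVP in the gas phase wherever nothing else is named, with each barrier counted from the complex of the two partners.

The thing to look at in the molecule at the top is the pair of gaps that must close, one between C2 and C8, the other between N3 and C4. There, 47% into the stretch of the path in which the bonds change, the electronic energy at B3LYP-D3(BJ)/def2-SVP in the gas phase stands at 25.8 kcal/mol above the complex of the two partners; C2-C8 is 2.30 Å long (bond order 0.32), N3-C4 is 1.97 Å long (0.48).

How high is this top as a barrier? The geometry's own level gives a barrier of 25.8 kcal/mol in electronic energy above the complex of the two partners at B3LYP-D3(BJ)/def2-SVP in the gas phase. A single-point energy on the same structures yields a barrier of 28.9 kcal/mol in electronic energy above the complex of the two partners at ωB97M-V/def2-TZVP//B3LYP-D3(BJ)/def2-SVP in the gas phase.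

What remains is the product end of the path. The question there is how close the two distances have come to ordinary single bonds of the drawn ring, and where the energy stands relative to the starting complex. Close to the end of the stretch, 96% into the stretch of the path in which the bonds change, the electronic energy at B3LYP-D3(BJ)/def2-SVP in the gas phase stands at 0.4 kcal/mol below the complex of the two partners; C2-C8 is 1.74 Å long (bond order 0.84), N3-C4 is 1.50 Å long (0.98).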